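On the board you have `C[C:6]1(N)[C:1](=O)[CH2:2][CH2:9]1>>C[C:6](N)=[CH2:9].O=[C:1]=[CH2:2]`, the first reaction, and next to it `C[NH:11][O:5][C:12](C)(C)[OH:10]>>C/[N:11]=[O+:5]/[C-:12](C)C.[OH2:10]`, the second reaction. Each has one molecule on the left of its arrow and two on the right, and you can read both with nothing but a pencil.

Take the first reaction. What goes in? A cyclobutanone: a ring of four carbon atoms with a ketone at one corner. Going around the ring you meet C6, C1, C2 and C9, in that order, and C9 is bonded to C6. C1 is the carbonyl carbon and holds its oxygen by a double bond. C6, its neighbour, carries a methyl group and an amino group, so that corner has no hydrogen of its own. C2 and C9 are methylene groups, with two hydrogens each. Now look at the four ring bonds. Every one of them changes. C6-C1 breaks, and C9-C2 breaks. These two bonds share no atom: they stand across the ring from each other. C6-C9 rises to a double bond, and C2-C1 rises to a double bond. So two bonds break, none forms, and no atom ends with a neighbour it lacked at the start.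

What stands at the end that was missing at the start? Two separate molecules. One holds C6 and C9, with the methyl and amino groups still on C6: a three-carbon alkene with a methylene end at C9 and the amino group on its inner carbon. The other holds C1 and C2, with the oxygen still on C1: ketene, in which C1 bears two double bonds, one to the oxygen and one to C2. Each hydrogen of the cyclobutanone stays on the atom that held it, whether carbon or nitrogen. Where the cyclobutanone had one double bond, the carbonyl, the two products have three between them.

All barriers here stand at ωB97M-V/def2-TZVP on geometries from B3LYP-D3(BJ)/def2-SVP in the gas phase; each barrier is counted from the minimum at the reactant end of the path. Zero-point and thermal terms come from a frequency calculation at B3LYP-D3(BJ)/def2-SVP, at 298.15 K.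

The barrier of the first reaction, kind by kind, in kcal/mol: 55.7 (electronic energy), 53.3 (with zero-point energy), 53.5 (enthalpy), 53.2 (free energy, harmonic, 1 atm), 53.2 (free energy, low modes after Grimme, 1 M).

Turn now to the second reaction. What goes in is an open chain with a nitrogen and an oxygen bonded to each other. Read it from the left. A methyl group sits on N11, which also holds H11 and is bonded to O5. O5 links N11 to C12. C12 has four neighbours: two methyl groups, O5 and the hydroxyl oxygen O10. So C12 bears two oxygens on one carbon. Two hydrogens stand on atoms other than carbon: H11 on N11, and the hydroxyl hydrogen on O10.

Three changes can be read straight off the arrow. C12-O10 breaks, and the hydroxyl group comes away from C12. N11-H11 breaks, and the nitrogen gives up its hydrogen. O10-H11 forms, and H11 ends on O10, the oxygen that C12 held at the start. So two bonds break, one forms, and here an atom does end with a new neighbour: H11 starts on nitrogen and ends on oxygen. O10, with its own hydrogen and with the former H11, is the oxygen of a molecule of water.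

The other product is what remains of the chain: N11, O5 and C12 in their old sequence, with all three methyl groups in place. Its drawing shows a double bond between the nitrogen and the oxygen. It also carries formal charges, a positive one on O5 and a negative one on C12. The starting chain and the water are drawn uncharged.

The barrier of the second reaction, kind by kind, in kcal/mol: 55.4 (electronic energy), 50.4 (with zero-point energy), 50.5 (enthalpy), 50.6 (free energy, harmonic, 1 atm), 50.2 (free energy, low modes after Grimme, 1 M).

Go back to the left side of both arrows. Each holds one molecule, and each right side holds two.

A move of the standard state from 1 atm to 1 M changes neither free-energy barrier: one species goes in and one saddle point comes out in each reaction. Apart from the standard state, the last step moves the first reaction's barrier by 0.0 and the second's by -0.4 kcal/mol: the low modes' treatment after Grimme.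

Now read the two drawings side by side. Both cut one molecule into two, and both lose two bonds. The cyclobutanone loses C6-C1 and C9-C2, each between two carbons. The open chain loses C12-O10 and N11-H11, one between carbon and oxygen, one between nitrogen and hydrogen. O10-H11 forms in the open chain, and the cyclobutanone has no counterpart to it. The cyclobutanone opens a ring, whereas the chain has none to open. Each reaction splits off a fragment that holds one oxygen: ketene from the ring, water from the chain. In the chain the nitrogen and an oxygen are direct neighbours; in the ring they stand on two adjacent carbons, the nitrogen on C6 and the oxygen on C1. The products of the cyclobutanone are drawn uncharged, and one product of the chain carries a plus and a minus. Every hydrogen of the cyclobutanone stays where it was, and in the chain H11 moves from nitrogen to oxygen.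

Count the hydrogens at the changing bonds on each drawing: in the second reaction a hydrogen is among the atoms whose bonds form or break, in the first reaction none is; both start from one molecule and end as more than one; the two are paired because their electronic barriers lie within 5.0 kcal/mol, their heavy atoms within three, they share no molecule and are not of one class.

In electronic energy the two barriers lie within 1.0 kcal/mol of each other; in free energy (low modes after Grimme, 1 M) the first reaction's is the higher by 3.0 kcal/mol. Zero-point energy changes the first reaction's barrier less the second's by +2.6, the step to enthalpy by +0.1, the step to free energy by -0.4 and the last step by +0.4 kcal/mol: +2.7 kcal/mol in all, from +0.3 kcal/mol in electronic energy to +3.0 kcal/mol in free energy (low modes after Grimme, 1 M); a plus raises the first reaction's barrier against the second's. The largest of the four parts is that of zero-point energy; in 81 of every 100 pairs of this kind (a hydrogen at the changing bonds in one reaction alone; both from one molecule to more than one) drawn as this one is, computed alike, in which one step leads at all, the same step leads. Zero-point energy shifts the second reaction's barrier by -5.0 and the first reaction's by -2.4 kcal/mol; 2.6 kcal/mol lies between the two steps, and the lower one is the second reaction's.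

N11-H11 stands at the nitrogen end of the second reaction's chain, with the methyl group and O5 as its neighbours on N11 and the hydroxyl oxygen O10 at the opposite end. The first reaction has nine modes above 2,500 cm-1 in the reactant and nine at the saddle point; the second has eleven and ten; in both the first count equals the number of bonds to hydrogen atoms; the second reaction has one such mode fewer at its saddle point and one bond to hydrogen that breaks, N11-H11; the first reaction has none fewer and none that breaks. Take the bonds to hydrogen on each drawing, and everything else: the first reaction's zero-point step has +0.6 from the modes above 2,500 cm-1 and -3.0 kcal/mol from all other modes together, the second's -5.2 and +0.2 kcal/mol: the part of the modes above 2,500 cm-1 is the lower in the second reaction, by 5.8 kcal/mol. In our pair H11 of the second reaction is the hydrogen at the changing bonds, and the zero-point step is the lower where a hydrogen is among the atoms whose bonds form or break, as in 82 of 100 pairs of this kind; here every pair of the kind is counted, whichever step leads, and only the two zero-point steps are compared. The modes above 2,500 cm-1 are the stretches of the bonds to hydrogen; in the second reaction the hydrogen whose bond breaks has no such stretch at the saddle point, and that stretch's zero-point energy comes off the barrier; of the 5.8 kcal/mol that the modes above 2,500 cm-1 put between the two zero-point steps, all other modes together take back 3.2 kcal/mol.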